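`COC(=O)[N:6]=[N+:5]=[N-:1].C[CH:4]=[CH2:3]>>COC(=O)[N:6]1[N:5]=[N:1][C@H:4](C)[CH2:3]1`

`COC(=O)[N:6]=[N+:5]=[N-:1].CO[CH:4]=[CH2:3]>>COC(=O)[N:6]1[N:5]=[N:1][C@@H:4](OC)[CH2:3]1`

Taken from left to right as drawn, the one reaction is a 1,3-dipolar cycloaddition of an azide to an alkene and so is the other.

One group separates the two reactions: the methyl member has a methyl group on C4 of the alkene, the methoxy member a methoxy group on that carbon, joined through its oxygen. On the left-hand side of each reaction stand two molecules. One is the azide, the same in both members, a chain of N6, N5 and N1 with an ester group on N6, a positive formal charge on N5 and a negative one on N1. The other is the alkene, with C3 as its methylene end, doubly bonded to C4. On the right-hand side stands one molecule, a five-membered ring running N6, N5, N1, C4, C3 and back to N6. Two bonds form in both members: N6-C3 and N1-C4. The C3-C4 double bond drops to a single bond, and N6-N5 drops to a single bond. None of the bonds already drawn is gone outright. The formal charges on N5 and N1 are gone. The changed group sits directly on C4, an atom whose bonds change, on each side: on the left-hand side on a carbon of the double bond, on the right-hand side on a ring carbon, where C4 is bonded to N1 and C3.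

A difference of 1.0 kcal/mol or less is too close to call; above that, the lower reaction energy is the more negative or less positive one; for both members the reaction energy is taken between the separate, relaxed molecules of the two sides, right-hand side less left-hand side; the reaction energies compared are electronic ones, for the gas phase; structures are not part of the comparison: reactants and products are those optimised at B3LYP-D3(BJ)/def2-SVP for both levels.

The reaction energies at B3LYP-D3(BJ)/def2-SVP are -30.3 kcal/mol (the methyl member) and -26.7 kcal/mol (the methoxy member); the difference comes to 3.6 kcal/mol, and the lower value belongs to the methyl member.

The methyl member's reaction energy at ωB97M-V/def2-TZVP amounts to -32.2 kcal/mol, the methoxy member's to -29.2 kcal/mol; the two differ by 3.0 kcal/mol, with the methyl member the lower.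

The difference, the methoxy member's reaction energy less the methyl member's, is what a formal exchange would cost or give: the methoxy member's reaction forwards together with the methyl member's backwards.

Between B3LYP-D3(BJ)/def2-SVP and ωB97M-V/def2-TZVP the shifts in reaction energy are -1.9 kcal/mol for the methyl member, -2.5 kcal/mol for the methoxy member; with its sign, the difference is +3.6 kcal/mol before and +3.0 kcal/mol after the change, 0.6 kcal/mol apart.

In this class, where 490 pairs of 505 reactions are counted, one reaction energy shifts by 2.9 kcal/mol and a pair's difference by 0.4 kcal/mol (median sizes); in eight pairs out of ten the difference changes by 0.9 kcal/mol at most; a lower member is named at B3LYP-D3(BJ)/def2-SVP in 350 pairs; at ωB97M-V/def2-TZVP that member stays lower in 297, gives way in 3, and the call is too close in 50; this pair was itself counted.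

If a further pair from the class is to be judged, estimate the difference at ωB97M-V/def2-TZVP by the one at B3LYP-D3(BJ)/def2-SVP; eight times out of ten the two lie within 0.9 kcal/mol; in 297 of the 350 ranked pairs the lower member stays the same; one reaction energy alone shifts by 2.9 kcal/mol in the median, at least double the 0.4 kcal/mol of a difference; what is measured is the change of level, not the error of either level.

Held against that rule, this pair's difference changes by 0.6 kcal/mol, within the rule's 0.9 kcal/mol; the methyl member stays the lower member, at B3LYP-D3(BJ)/def2-SVP and at ωB97M-V/def2-TZVP.

How often such an estimate holds was counted on some computed cases of the class; for further cases it may hold less often.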